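Two bonds concern me in `COC(=O)c1ccc([SiH2:9][CH2:8][C:7]#[N:5])cc1>>COC(=O)c1ccc([SiH2:9][N:5]=[C:7]=[CH2:8])cc1`: Si9-N5 forms and Si9-C8 breaks. C8-C7 rises to a double bond. C7-N5 is drawn triple on the left and double on the right. The aryl ring with its ester group stays bonded to Si9 on both sides, and C8 keeps its two hydrogens.

As drawn, from left to right, this step is a 1,3 shift of silicon from carbon to nitrogen in alpha-silyl nitriles.

I now have the structures, and I turn to energies. The saddle point and the minima on both sides were optimised at B3LYP-D3(BJ)/def2-SVP. Every other level is a single point on those structures. Three questions are open. How high is the saddle point above the reactant? Where does the product lie? How far do these numbers differ from level to level?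

I fix my convention here: what follows is electronic energy at B3LYP-D3(BJ)/def2-SVP in the gas phase, with each barrier counted from the reactant at its lowest located minimum, wherever nothing else is named.

I start with the level of the optimisation. For this step the calculation gives a barrier of 54.7 kcal/mol at B3LYP-D3(BJ)/def2-SVP in the gas phase, in electronic energy, above the reactant at its lowest located minimum. Now I go through the single points one by one. The first brings a barrier of 55.3 kcal/mol at B3LYP/def2-SVP//B3LYP-D3(BJ)/def2-SVP in the gas phase, in electronic energy, above the reactant at its lowest located minimum. The second brings a barrier of 53.0 kcal/mol at M06-2X/6-311+G(d,p)//B3LYP-D3(BJ)/def2-SVP in the gas phase, in electronic energy, above the reactant at its lowest located minimum. The third yields a barrier of 51.5 kcal/mol at ωB97M-V/def2-TZVP//B3LYP-D3(BJ)/def2-SVP in the gas phase, in electronic energy, above the reactant at its lowest located minimum. The fourth yields a barrier of 53.3 kcal/mol at ωB97X-D/def2-TZVP//B3LYP-D3(BJ)/def2-SVP in the gas phase, in electronic energy, above the reactant at its lowest located minimum.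

That settles the saddle point, and I move to the product, keeping the same order. The optimisation level assigns the step a reaction energy of 8.8 kcal/mol at B3LYP-D3(BJ)/def2-SVP in the gas phase, in electronic energy, between the reactant and the product, each at its lowest located minimum. The first single point brings a reaction energy of 7.3 kcal/mol at B3LYP/def2-SVP//B3LYP-D3(BJ)/def2-SVP in the gas phase, in electronic energy, between the reactant and the product, each at its lowest located minimum. The second brings a reaction energy of 11.5 kcal/mol at M06-2X/6-311+G(d,p)//B3LYP-D3(BJ)/def2-SVP in the gas phase, in electronic energy, between the reactant and the product, each at its lowest located minimum. The third yields a reaction energy of 10.3 kcal/mol at ωB97M-V/def2-TZVP//B3LYP-D3(BJ)/def2-SVP in the gas phase, in electronic energy, between the reactant and the product, each at its lowest located minimum. The fourth yields a reaction energy of 10.0 kcal/mol at ωB97X-D/def2-TZVP//B3LYP-D3(BJ)/def2-SVP in the gas phase, in electronic energy, between the reactant and the product, each at its lowest located minimum.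

Now I return to the barrier and set each level against the optimisation level. What does the dispersion term do on its own? At B3LYP-D3(BJ)/def2-SVP, in electronic energy, the D3(BJ) dispersion term moves the barrier, counted from the reactant at its lowest located minimum, by 0.6 kcal/mol: the two values count as about the same. I take the remaining levels in the same order. The next comparison is this: going from B3LYP-D3(BJ)/def2-SVP to M06-2X/6-311+G(d,p)//B3LYP-D3(BJ)/def2-SVP, in electronic energy in the gas phase, lowers the barrier, counted from the reactant at its lowest located minimum, by 1.7 kcal/mol. I commit to that and go on. For the third single point, going from B3LYP-D3(BJ)/def2-SVP to ωB97M-V/def2-TZVP//B3LYP-D3(BJ)/def2-SVP, in electronic energy in the gas phase, lowers the barrier, counted from the reactant at its lowest located minimum, by 3.2 kcal/mol. One level remains. For the fourth single point, going from B3LYP-D3(BJ)/def2-SVP to ωB97X-D/def2-TZVP//B3LYP-D3(BJ)/def2-SVP, in electronic energy in the gas phase, lowers the barrier, counted from the reactant at its lowest located minimum, by 1.4 kcal/mol.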